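What could the forecaster see? It had the structures and the bonds that change, and it could see no number of the calculation. Its reasoning could only start where any reader starts, from the drawing.

That drawing is `C[C:7]1=[CH:10][CH:1]=[C:8](c2ccccc2Cl)[CH2:5][S:4](=O)(=O)[CH2:6]1>>C[C:7](/[CH:10]=[CH:1]\[C:8](c1ccccc1Cl)=[CH2:5])=[CH2:6].O=[S:4]=O`.

As drawn, from left to right, this step is a cheletropic loss of sulfur dioxide from a 2,7-dihydrothiepine 1,1-dioxide to a hexa-1,3,5-triene whose middle double bond is cis along the chain.

The ring of the reactant has seven atoms: S4, C5, C8, C1, C10, C7 and C6. S4 carries two oxygens and stands between the methylene carbons C5 and C6. C8 bears the ortho-chlorophenyl group and C7 bears the methyl group. C5-S4 and C6-S4 both break, and sulfur dioxide leaves. C5-C8, C1-C10 and C7-C6 rise to double bonds, while C8-C1 and C10-C7 drop to single bonds.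

Three questions stand open at this point: how high the climb is, how far each bond to sulfur stretches, and what the saddle point looks like as a whole. The forecaster reasoned that the methyl group on C7 and the aryl group on C8 would stabilise the partly formed terminal alkenes and lower the barrier. The forecaster put a figure on the climb from that. The aryl group was thought to be the stronger stabiliser, so C5-S4 should stretch beyond C6-S4 at the transition state. The forecaster reasoned that considerable stretching would be needed before the triene conjugation was established, and it concluded that the transition state would lie midway between reactant and products.

Each of these claims needs its number, and energies need their terms. What follows is electronic energy at ωB97M-V/def2-TZVP on geometries from B3LYP-D3(BJ)/def2-SVP in the gas phase wherever nothing else is named, with each barrier counted from the reactant at its lowest located minimum.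

What does the whole step cost? The calculation gives a reaction energy of 25.7 kcal/mol in electronic energy between the separate, relaxed molecules of the two sides at ωB97M-V/def2-TZVP//B3LYP-D3(BJ)/def2-SVP in the gas phase. How high is the saddle point on the way there? The step has a barrier in electronic energy above the reactant at its lowest located minimum at ωB97M-V/def2-TZVP//B3LYP-D3(BJ)/def2-SVP in the gas phase that comes to 37.8 kcal/mol. The blind forecast of 26.0 kcal/mol for the barrier in electronic energy above the reactant at its lowest located minimum at ωB97M-V/def2-TZVP//B3LYP-D3(BJ)/def2-SVP in the gas phase came out 11.8 kcal/mol too low.

How far has each bond to sulfur stretched at that point? On the aryl side the optimised structures have C5-S4 at 1.86 Å at the reactant end of the path and then C5-S4 at 2.55 Å at the transition state. The forecast of 2.38 Å for C5-S4 came out 0.17 Å too short. The same question goes to the methyl side, with C6-S4 at 1.83 Å at the reactant end of the path and then C6-S4 at 2.16 Å at the transition state. The forecast of 2.27 Å for C6-S4 came out 0.11 Å too long, which counts as a hit.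

Lengths leave one thing open: the look of the saddle point as a whole. The charges are IAO charges and the bond orders are of Wiberg's kind, in the IAO basis, at B3LYP-D3(BJ)/def2-SVP. The two bonds to sulfur show a bond order of 0.18 for C5-S4 at the transition state and a bond order of 0.41 for C6-S4. Along the carbon chain the same structure has a bond order of 1.57 for C5-C8, a bond order of 1.54 for C1-C10 and a bond order of 1.37 for C7-C6. Beside these stand a bond order of 1.25 for C8-C1 and a bond order of 1.31 for C10-C7. The charge on sulfur gives a further view, with a charge of 1.91 e on S4 at the reactant end of the path and then a charge of 1.47 e on S4 at the transition state.

Is there a sequence to the two breaks? The path has a single stage, and along the path C5-S4 changes before C6-S4. The computed path has a synchronicity of 0.78 at the transition state. How much of the change is done at the saddle point? C5-S4 has made 75% of its change in bond order at the transition state, and C6-S4 has made 48% of its change in bond order. The two breaking bonds have made 62% of their change in bond order on average. The blind forecast that the transition state would be central does not hold: the transition state is late.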